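`c1ccc([C:4](=[O:7])[SiH3:9])cc1`

Si9-O7 is the bond to make and Si9-C4 the bond to break in `c1ccc([C:4](=[O:7])[SiH3:9])cc1>>c1ccc([C:4][O:7][SiH3:9])cc1`. As drawn, from left to right, this step is a 1,2-shift of silicon from carbon to oxygen in an acylsilane.

The left-hand molecule, `[O:7]=[C:4]([SiH3:9])c1ccccc1`, is a benzene ring bearing an acyl carbon, C4, which holds O7 by a double bond and Si9 by a single bond. Si9 carries three hydrogens, making it a silyl group on carbon. The right-hand molecule, `[SiH3:9][O:7][C:4]c1ccccc1`, is an isomer of it, with the ring, C4, O7 and Si9 joined in a chain. Si9-O7 is the new bond. Si9-C4 is lost. C4-O7 drops to a single bond. O7 is a terminal oxygen on the left and a bridge between C4 and Si9 on the right. On the right, C4 has two bonds drawn to it, one to the ring and one to O7, with no hydrogen and no formal charge. That is a carbene carbon, and the product is a silyloxy carbene.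

The level is B3LYP-D3(BJ)/def2-SVP in the gas phase, for geometries and harmonic frequencies too; both reaction energies are taken between the reactant and the product, each at its lowest located minimum, the reactant side's energy being taken off the product side's; throughout this class one molecule becomes another; 298.15 K, every species an ideal gas at 1 atm. For this step the calculation gives a reaction energy of 32.9 kcal/mol in electronic energy and of 32.8 kcal/mol in free energy: its correction is -0.1 kcal/mol. This correction is made of -0.2 kcal/mol in zero-point energy and thermal enthalpy and +0.1 kcal/mol in the entropy term. For the 14,077 computed steps of whatever class in which one molecule becomes another, the largest with 26 non-hydrogen atoms, the corrections centre on a median of 0.0 kcal/mol, with four in five between -1.7 kcal/mol and +2.8 kcal/mol; without a class to go by, the estimate is the electronic reaction energy itself, give or take 2.8 kcal/mol. In this class by itself 105 steps are counted: a median correction of -0.8 kcal/mol, with four in five from -1.5 kcal/mol to -0.1 kcal/mol; the step told here stands at the upper end of that range. For a further step of the class: take 0.8 kcal/mol off its electronic reaction energy to obtain the one in free energy; margin 0.7 kcal/mol, as far as that range reaches from the median; the margins told here describe the correction's spread, not the reaction energy's accuracy. Worked on this step, the rule by the count of molecules keeps 32.9 kcal/mol; computed: 32.8 kcal/mol; 0.1 kcal/mol apart, inside the count's margin of 2.8 kcal/mol. With the class known, 32.9 kcal/mol less 0.8 kcal/mol comes to 32.1 kcal/mol, which leaves 0.7 kcal/mol to the computed 32.8 kcal/mol, inside the class's margin of 0.7 kcal/mol; of the two the rule by the count of molecules lands nearer.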